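The ring in which the bonds change has five atoms at the saddle point, and the reaction as drawn names them: `CC(C)/[CH:4]=[S+:1]/[O-:6].COC[C:8](C)=[CH2:5]>>COC[C@:8]1(C)[C@H:4](C(C)C)[S:1][O:6][CH2:5]1`. C4, S1 and O6 come from `CC(C)/[CH:4]=[S+:1]/[O-:6]`, while C8 and C5 come from the alkene `[CH2:5]=[C:8](C)COC`. As drawn, from left to right, this step is a 1,3-dipolar cycloaddition of a sulfine (a thiocarbonyl oxide) to an alkene. Two bonds form, C4-C8 and O6-C5. On the alkene side, C8-C5 drops to a single bond; on the other side, C4-S1 drops to a single bond. C8 carries a methyl and a methoxymethyl group, C5 is the methylene end, and C4 carries the isopropyl group. The drawn product `COC[C@@:8]1(C)[CH2:5][O:6][S:1][C@H:4]1C(C)C` is a five-membered ring running C8, C4, S1, O6, C5. The saddle point is the exo one, with methyl as the reference group on the alkene.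

The saddle point and the minima on both sides were optimised once, at B3LYP-D3(BJ)/def2-SVP, and every other level here is a single point on those geometries. As someone planning around this step, I have three plain questions. How high is the climb, how much energy comes out, and how much do those two numbers depend on the level? The level is B3LYP-D3(BJ)/def2-SVP in the gas phase and the energies are given in electronic energy, unless something else is named; a barrier is counted from the separated molecules. The calculation gives a barrier of 9.4 kcal/mol in electronic energy above the separated molecules at B3LYP-D3(BJ)/def2-SVP in the gas phase. The step comes with a -42.3 kcal/mol reaction energy in electronic energy between the separate, relaxed molecules of the two sides at B3LYP-D3(BJ)/def2-SVP in the gas phase.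

The next level leaves out the dispersion term. Here the step has a barrier of 21.6 kcal/mol in electronic energy above the separated molecules at B3LYP/def2-SVP//B3LYP-D3(BJ)/def2-SVP in the gas phase. Beside it stands a -30.6 kcal/mol reaction energy in electronic energy between the separate, relaxed molecules of the two sides at B3LYP/def2-SVP//B3LYP-D3(BJ)/def2-SVP in the gas phase. At B3LYP-D3(BJ)/def2-SVP, in electronic energy, the D3(BJ) dispersion term lowers the barrier, counted from the separated molecules, by 12.2 kcal/mol.

Now the dispersion term stays in and the basis set changes. This single point yields a barrier of 10.4 kcal/mol in electronic energy above the separated molecules at B3LYP-D3(BJ)/6-31G(d)//B3LYP-D3(BJ)/def2-SVP in the gas phase. With it comes a -40.2 kcal/mol reaction energy in electronic energy between the separate, relaxed molecules of the two sides at B3LYP-D3(BJ)/6-31G(d)//B3LYP-D3(BJ)/def2-SVP in the gas phase. Set against B3LYP-D3(BJ)/def2-SVP, B3LYP-D3(BJ)/6-31G(d)//B3LYP-D3(BJ)/def2-SVP moves the barrier, counted from the separated molecules, by 1.0 kcal/mol, which counts as about the same, both in electronic energy in the gas phase.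

Next comes a level with another functional and another basis set. The step now shows a barrier of 19.1 kcal/mol in electronic energy above the separated molecules at PBE0-D3(BJ)/def2-TZVP//B3LYP-D3(BJ)/def2-SVP in the gas phase. The energy of the whole step is a -31.1 kcal/mol reaction energy in electronic energy between the separate, relaxed molecules of the two sides at PBE0-D3(BJ)/def2-TZVP//B3LYP-D3(BJ)/def2-SVP in the gas phase. Set against B3LYP-D3(BJ)/def2-SVP, PBE0-D3(BJ)/def2-TZVP//B3LYP-D3(BJ)/def2-SVP raises the barrier, counted from the separated molecules, by 9.7 kcal/mol, both in electronic energy in the gas phase.

The last two levels share one functional and differ in basis set. One of them assigns the step a barrier of 14.4 kcal/mol in electronic energy above the separated molecules at ωB97X-D/def2-SVP//B3LYP-D3(BJ)/def2-SVP in the gas phase. Its partner figure is a -47.9 kcal/mol reaction energy in electronic energy between the separate, relaxed molecules of the two sides at ωB97X-D/def2-SVP//B3LYP-D3(BJ)/def2-SVP in the gas phase. Set against B3LYP-D3(BJ)/def2-SVP, ωB97X-D/def2-SVP//B3LYP-D3(BJ)/def2-SVP raises the barrier, counted from the separated molecules, by 5.0 kcal/mol, both in electronic energy in the gas phase. The other assigns the step a barrier of 24.7 kcal/mol in electronic energy above the separated molecules at ωB97X-D/def2-TZVP//B3LYP-D3(BJ)/def2-SVP in the gas phase. Its partner figure is a -28.8 kcal/mol reaction energy in electronic energy between the separate, relaxed molecules of the two sides at ωB97X-D/def2-TZVP//B3LYP-D3(BJ)/def2-SVP in the gas phase. Set against B3LYP-D3(BJ)/def2-SVP, ωB97X-D/def2-TZVP//B3LYP-D3(BJ)/def2-SVP raises the barrier, counted from the separated molecules, by 15.3 kcal/mol, both in electronic energy in the gas phase.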